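Look at the drawn structures with me before anything else. The reactant is `C[C:6](=O)[CH:5](C)/[CH:3]=[CH:9]\N` and the product is `C[C:6](=O)[CH:9](N)/[CH:3]=[CH:5]/C`. C6 is the carbonyl carbon of an acetyl group. C5 carries that acetyl group and a methyl group. C3 stands between C5 and C9, and C9 bears the amino group. What has to happen? C5-C6 breaks and C6-C9 forms, so the acetyl group moves from one end of the three-carbon chain to the other. Meanwhile C3-C9 drops to a single bond and C5-C3 rises to a double bond. The reacting atoms C6, C5, C3 and C9 form a ring of four atoms at the transition state.

What would you expect from the structures alone? A forecaster who saw no numbers reasoned that such a shift of a carbon group along an allyl chain should be intrinsically difficult. It thought that the amino group would push electron density into the chain while the carbonyl group would pull density toward its oxygen, and it expected this to soften the cost without making the migration cheap. The forecaster argued that the push from nitrogen should loosen the leaving bond before any attraction to C9 develops, so it expected C5-C6 to stretch first and C6-C9 to close only afterwards. It pictured that as two stages over a single transition state: a dissociative stretch would come first and a recombination would come second. The forecaster judged that the overall energy change should be small, so it expected the transition state to sit midway.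

Now walk the path with the calculation. Two conventions come in here: the level is B3LYP-D3(BJ)/def2-SVP in the gas phase and the energies are given in electronic energy, unless something else is named; a barrier is counted from the minimum at the reactant end of the path. Also, the bond orders are of Wiberg's kind, in the IAO basis and the charges are IAO charges.

Where do the atoms stand at the reactant end of the stretch? Keep your eye on the two distances from C6, the one to C5 and the one to C9: at 1% of the stretch of the path in which the bonds change the electronic energy at B3LYP-D3(BJ)/def2-SVP in the gas phase is 22.1 kcal/mol above the minimum at the reactant end of the path, with C6-C9 at 2.69 Å (bond order 0.05), C5-C6 at 1.62 Å (0.86).

How high is the top? At the summit the calculation arrives at a 59.9 kcal/mol barrier in electronic energy above the minimum at the reactant end of the path at B3LYP-D3(BJ)/def2-SVP in the gas phase. A second level on the same geometry yields a 66.9 kcal/mol barrier in electronic energy above the minimum at the reactant end of the path at ωB97M-V/def2-TZVP//B3LYP-D3(BJ)/def2-SVP in the gas phase. As for the height, the blind forecast of 38.0 kcal/mol for the barrier in electronic energy above the minimum at the reactant end of the path at B3LYP-D3(BJ)/def2-SVP in the gas phase lies 21.9 kcal/mol under the calculated value.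

Where on the path does that summit lie? The transition state comes at 50% of the stretch of the path in which the bonds change. The blind forecast that the transition state would be central holds: judged by how far the bond changes have come, the transition state is central.

Next, look beyond the summit, on the product side, and ask again how C6 is held between its two partners: at 76% of the stretch of the path in which the bonds change the electronic energy at B3LYP-D3(BJ)/def2-SVP in the gas phase is 48.4 kcal/mol above the minimum at the reactant end of the path, with C6-C9 at 1.93 Å (bond order 0.60), C5-C6 at 2.56 Å (0.11).

Do the two bonds change one after the other? Each has its own mark on the path. C5-C6 is half changed at 28% of the stretch of the path in which the bonds change, and C6-C9 is half changed at 67% of that stretch. Now the sequence: the blind forecast that C5-C6 would change before C6-C9 along the path holds: along the path C6-C9 lags behind C5-C6.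

One question is left, the number of stages. The forecast that the path would run in two stages does not hold: the path has a single stage.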